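The structure is `Cc1c[c:7]([C@H:6]2[CH2:5][CH2:2][C@@H:4]([C@@H:1](C)NC(=O)c3ccc(Cl)cc3)[CH2:3][CH2:8]2)ccn1`. Begin at the chlorine on the benzene ring at one end of the drawing. The carbon opposite it on that ring bears an amide carbonyl, whose nitrogen is bonded to C1. C1 also carries a methyl group, and the C1-C4 bond leads into the cyclohexane ring, C6-C5-C2-C4-C3-C8. C4 and C6 stand opposite each other on this ring, and the C6-C7 bond leads out to a pyridine ring with a methyl group on a carbon next to the ring nitrogen. The motion is a cyclohexane ring leaving its chair. The atoms in motion are the ring carbons C6, C5, C2, C4, C3 and C8, and the groups on C4 and C6 travel with them. The neural network potential OrbMol v2 supplied both geometries and energies. In the chair, C7 on C6 is equatorial and C1 on C4 is axial. A chair with an axial group need not be the lower of the ring's two chairs. From the chair the ring goes over to a twist-boat.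

The forecaster judged the substituents at C4 and C6 to be cis and took the starting chair to be somewhat strained already, with the branch at C1 pressing on the axial hydrogens at C5 and C8. It began from the values for the parent cyclohexane and set out to adjust them for this ring. Leaving the chair, it reasoned, let C4 flatten, and the branch at C1 could then swing outward and shed much of its axial strain. It saw the pyridine-bearing C7 staying roughly outward on C6, since a twist form could hold both groups away from the ring, and it judged that turning the aromatic ring would cost almost nothing. The amide arm, it thought, lay away from the ring and needed only small torsional adjustments. Relief of strain seemed only partly felt at the barrier, so it trimmed the barrier from the parent value and trimmed the end point somewhat further. It kept the twist-boat above the chair, though by less than in the parent ring.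

What does the ring pay to leave its chair? The measure is gas-phase electronic energy, from the starting form, save where noted. The path from the chair to the twist-boat crosses a barrier of 11.6 kcal/mol in electronic energy. A single starting conformer lies behind the barrier. On the barrier in electronic energy the forecaster said 9.5 kcal/mol, which is 2.1 kcal/mol too low. The same crossing carries a barrier of 11.6 kcal/mol in free energy at 298 K, Grimme's treatment of low modes. At the transition state the ring's puckering amplitude comes to 0.58 Å; it is 0.57 Å in the chair and 0.78 Å in the twist-boat. Where does the step end? The end lies 5.6 kcal/mol above the start in electronic energy. For end minus start in electronic energy the guess stood at 3.8 kcal/mol, 1.8 kcal/mol too low. In free energy at 298 K, the end minus the start is 5.1 kcal/mol. The opposite chair lies beyond this step and was left out. The twist-boat is held in its well by a barrier of 6.0 kcal/mol in electronic energy for the way back. The potential stands in for ωB97M-V/def2-TZVPD.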